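`F[C:6]([CH:4]=[CH2:5])=[CH2:9].c1cc(C[CH:7]=[O:1])ccn1`

Let us start with what sits on the reacting atoms. C6, an inner carbon of the diene, carries the fluorine. C9 is the methylene end on C6, and C5 is the methylene end on C4, which bears one hydrogen. C7 is the aldehyde carbon, joined to O1 and to a methylene group that leads to a pyridine ring. We write the step on the board: `F[C:6]([CH:4]=[CH2:5])=[CH2:9].c1cc(C[CH:7]=[O:1])ccn1>>F[C:6]1=[CH:4][CH2:5][C@@H:7](Cc2ccncc2)[O:1][CH2:9]1`.

As drawn, from left to right, this step is a hetero-Diels-Alder reaction of a diene with a heterodienophile.

Reading the drawing, we see that C5-C7 forms and C9-O1 forms. C4-C6 rises to a double bond. C5-C4 drops to a single bond, C6-C9 drops to a single bond, and C7-O1 drops to a single bond. The product ring holds six atoms, one of them oxygen.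

How hard should this be? The aldehyde should react as a weakly activated dienophile with no catalyst present. The forecaster reasoned that its strong carbonyl pi bond would make the addition hard. The diene should be only modestly nucleophilic. The fluorine should do little to lower the barrier. For the reaction energy, the forecaster expected a clear release of energy because two pi bonds would be traded for two sigma bonds. It reasoned that consuming a strong carbonyl pi bond would make the gain less than in an all-carbon addition.

Now we need a number, and with it a convention: the level is ωB97M-V/def2-TZVP//B3LYP-D3(BJ)/def2-SVP in the gas phase, the energies are given in electronic energy and a barrier is counted from the separated molecules, unless something else is named. For the endo transition state, the calculation gives a barrier of 27.3 kcal/mol above the separated molecules, in electronic energy at ωB97M-V/def2-TZVP//B3LYP-D3(BJ)/def2-SVP in the gas phase. The blind forecast of 31.0 kcal/mol for the barrier in electronic energy above the separated molecules at ωB97M-V/def2-TZVP//B3LYP-D3(BJ)/def2-SVP in the gas phase turned out 3.7 kcal/mol too high.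

We can now walk through the kinds of energy. Zero-point energy is the vibrational energy that a molecule keeps even in its lowest state. With that term included, we reach a barrier of 29.3 kcal/mol above the separated molecules, in electronic energy with zero-point energy at ωB97M-V/def2-TZVP//B3LYP-D3(BJ)/def2-SVP in the gas phase. Enthalpy comes next, with a barrier of 28.2 kcal/mol above the separated molecules, in enthalpy at ωB97M-V/def2-TZVP//B3LYP-D3(BJ)/def2-SVP in the gas phase. At B3LYP-D3(BJ)/def2-SVP in the gas phase, enthalpy in place of electronic energy moves the barrier, counted from the separated molecules, by 0.9 kcal/mol: the two values count as about the same. Free energy in the harmonic treatment brings us to a barrier of 43.3 kcal/mol above the separated molecules, in free energy (harmonic, 1 atm) at ωB97M-V/def2-TZVP//B3LYP-D3(BJ)/def2-SVP in the gas phase. Treating the low modes after Grimme, we arrive at a barrier of 43.6 kcal/mol above the separated molecules, in free energy (low modes after Grimme, 1 atm) at ωB97M-V/def2-TZVP//B3LYP-D3(BJ)/def2-SVP in the gas phase. Then comes the standard state, where we write a barrier of 41.5 kcal/mol above the separated molecules, in free energy (harmonic, 1 M) at ωB97M-V/def2-TZVP//B3LYP-D3(BJ)/def2-SVP in the gas phase and a barrier of 41.7 kcal/mol above the separated molecules, in free energy (low modes after Grimme, 1 M) at ωB97M-V/def2-TZVP//B3LYP-D3(BJ)/def2-SVP in the gas phase.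

Finally, we look at where the step leads. The path ends with a reaction energy of -23.1 kcal/mol between the minima at the two ends of the path, in electronic energy at ωB97M-V/def2-TZVP//B3LYP-D3(BJ)/def2-SVP in the gas phase. The same path carries a reaction energy of -20.9 kcal/mol between the minima at the two ends of the path, in electronic energy at B3LYP-D3(BJ)/def2-SVP in the gas phase. The separated partners show a reaction energy of -27.5 kcal/mol between the separate, relaxed molecules of the two sides, in electronic energy at ωB97M-V/def2-TZVP//B3LYP-D3(BJ)/def2-SVP in the gas phase. The blind forecast of -17.0 kcal/mol for the reaction energy in electronic energy between the separate, relaxed molecules of the two sides at ωB97M-V/def2-TZVP//B3LYP-D3(BJ)/def2-SVP in the gas phase turned out 10.5 kcal/mol too high.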